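How do I read this step from its structures, and what should I make of its barrier?

Start with the groups on the reacting atoms, as they stand in `CC[N+:9](=[CH2:7])[O-:1].C[C:5]#[C:4]Br>>CC[N:9]1[CH2:7][C:5](C)=[C:4](Br)[O:1]1`. The step drawn here, read from left to right, is a 1,3-dipolar cycloaddition of a nitrone to an alkyne.

One molecule, `CC[N+:9](=[CH2:7])[O-:1]`, is the nitrone. Its nitrogen, N9, bears an ethyl group and the oxygen O1, and a double bond joins it to C7. That carbon is a methylene end: it carries two hydrogens and no other group. As drawn, N9 has a formal positive charge and O1 a formal negative charge. Three atoms of this molecule belong to the reacting set: C7, N9 and O1.

The other molecule, `C[C:5]#[C:4]Br`, is the alkyne. Its triple bond joins C5 and C4, and these are the two atoms it brings to the reaction. Each of them bears one group: a methyl group on C5 and a bromine atom on C4. The two ends of the alkyne therefore differ, and the drawing tells us which end goes where. The methylene end of the nitrone pairs with the carbon that bears the methyl group, and the oxygen pairs with the carbon that bears the bromine.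

Now the bonds. Two bonds form: C7-C5 and O1-C4. C7-N9 drops to a single bond. C5-C4 drops from a triple bond to a double bond. The ethyl group, the methyl group and the bromine atom all stay on the atoms that carried them. The formal charges on N9 and O1 are gone from the drawn product.

That product, `CC[N:9]1[CH2:7][C:5](C)=[C:4](Br)[O:1]1`, is new by its ring of five atoms, which holds N9, C7, C5, C4 and O1, with the double bond between C5 and C4 inside it and both bromine and oxygen on C4.

In this class two molecules meet at the saddle point; level, geometries and harmonic frequencies: B3LYP-D3(BJ)/def2-SVP; ideal gases, 298.15 K, 1 atm each; barriers count from the separated molecules. The Gibbs free energy of activation is the electronic barrier plus the changes in zero-point energy and thermal enthalpy, plus the entropy term, which is minus the temperature times the change in entropy. 10.2 kcal/mol in electronic energy, 22.8 kcal/mol in free energy: a correction of +12.6 kcal/mol. The entropy term alone comes to +11.9 kcal/mol: at the saddle point two molecules move as one unit, and free motion has turned into vibration. 201 reactions counted for the class: a median correction of +13.1 kcal/mol, four in five between +12.0 kcal/mol and +14.2 kcal/mol; here it lies inside that range. Among these reactions a correction of +13.1 kcal/mol brought the electronic barrier to the one in free energy, within a margin of 1.1 kcal/mol, in at least four cases in five. Here: 23.3 kcal/mol by the sum, 22.8 kcal/mol by the calculation: 0.5 kcal/mol apart, inside the margin.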